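`[Pd+:1]<-1(<-[P:2](CC[P:3]1(C)C)(C)C)[C@H:6](C(=O)OC)[CH2:5]c1c(scc1)/C=C1/C(=O)NC(N1)=S`

Our organic partner is an alkyl chain held to Pd1 through C6, which carries a methyl ester, while its neighbour C5 carries H5 and a thiophene ring. That ring bears, on the adjacent ring carbon, a methine carbon double-bonded to a second ring holding two nitrogens, a carbonyl and a thione. We put the step on the board: `[Pd+:1]<-1(<-[P:2](CC[P:3]1(C)C)(C)C)[C@H:6](C(=O)OC)[CH2:5]c1c(scc1)/C=C1/C(=O)NC(N1)=S>>[PdH+:1]<-1<-2(<-[CH:5](=[CH:6]2C(=O)OC)c2ccsc2/C=C2/C(NC(N2)=S)=O)<-[P:3](CC[P:2]1(C)C)(C)C`

The step is a beta-hydride elimination at cationic palladium. In the starting complex Pd1 bears bis(dimethylphosphino)ethane. Each phosphorus also bears two methyl groups, and an ethane bridge links P2 and P3. Both geometries and energies rest on a neural network potential, OrbMol v2. At the start H5 and C5 are held by Pd1 in an agostic contact that is not drawn. In the drawing Pd1-H5 forms while C5-H5 breaks; C5 joins Pd1 as part of the bound alkene. The bound alkene ends with its two groups on opposite sides of the double bond. At the start C6 stands across Pd1 from P2, at the end the former H5 from P3; rearranged forms were not computed. The complex bears a single positive charge in all, and the counterion was left out.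

The forecaster saw the drawing, the kind of step and a note on the starting form, and no number. It reasoned that H5 already sat on the metal, so only a short slide and a tilt of C5 and C6 into a side-on alkene were needed, which pointed to a low barrier. It took the phosphines as strong donors that made the metal electron-rich enough to help cleave the C5-H5 bond, yet it placed the new hydride opposite P3, one strong donor facing another, and judged the end uphill. It let the ester-bearing alkene, a weak donor but a good acceptor of electrons back from the metal, offset part of that penalty. It credited the thiophene ring with some help for the growing double bond and some bulk near the metal, and it treated the far ring as a spectator. With the step uphill, it placed the saddle point late, with Pd1-H5 almost at a finished hydride length and C5-H5 well broken.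

Now we turn to the calculation. OrbMol v2 was fitted to ωB97M-V/def2-TZVPD; a small network trained at that level on like steps corrected the electronic energies. The electronic energies contain no zero-point energy, while a hydrogen moves in this step. Counting starts at the starting form, with gas-phase electronic energy. On the board we write a saddle point 4.7 kcal/mol above the start. The barrier belongs to one starting conformer. The step ends 2.2 kcal/mol above its start. The forecast of 8.0 kcal/mol for the barrier was 3.3 kcal/mol too high. The forecast of 5.0 kcal/mol for end minus start proved 2.8 kcal/mol too high. In one direction, forward or back, the barrier lies near the method's error.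

Next we sketch the atoms around the metal. Pd1-C5 is 2.33 Å at the start and 2.30 Å in the transition state, while at the start Pd1-C6 is 2.06 Å, at the saddle point 2.16 Å, at the end 2.28 Å. C6-C5 moves from 1.49 Å at the start to 1.41 Å at the transition state and to 1.37 Å at the end. Pd1-P2 goes from 2.33 Å at the start to 2.28 Å at the saddle point and to 2.24 Å at the end, and Pd1-P3 is 2.26 Å at the start, 2.33 Å at the saddle and 2.36 Å at the end. We finish with the travelling hydrogen. C5-H5 is 1.21 Å at the start and 1.73 Å in the transition state, and Pd1-H5 goes from 1.58 Å in the transition structure to 1.57 Å at the end. On C5-H5 at the transition state the forecaster offered 1.55 Å, which is 0.18 Å too short. For Pd1-H5 in the transition state the guess came to 1.60 Å, 0.02 Å too long.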